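`C[C@H](C[Si](C)(C)C)[CH:7]=[O+:1][BH3-:9]`

The bonds to watch are H9-C7 and B9-H9, and here they are in the reaction as drawn: `C[C@H](C[Si](C)(C)C)[CH:7]=[O+:1][BH3-:9]>>C[C@H](C[Si](C)(C)C)[CH2:7][O:1][BH2:9]`. H9-C7 has to form, and B9-H9 has to break. The step drawn here, read from left to right, is a hydride shift from boron to carbon in the Lewis adduct of a borane and a carbonyl compound.

Now take the left side atom by atom. What is bonded to what? You have a chain of three heavy atoms, C7, O1 and B9, with C7 joined to O1 by a double bond and O1 joined to B9 by a single bond. B9 carries three hydrogens, and H9 is one of them. The formal charges are drawn on this chain as well: plus on O1, minus on B9.

Where does H9 have to go? It goes from B9 to C7, two atoms that are each bonded to O1 and have no bond to one another. Look at the right side and you see the result as drawn. C7 now carries two hydrogens, the former H9 and the one it had already, and C7-O1 drops to a single bond. B9 keeps two hydrogens. B9-O1 is drawn as a single bond on both sides. Neither O1 nor B9 bears a formal charge in the product, and the chain of C7, O1 and B9 stays in one piece.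

What else sits at the reacting atoms? O1 carries nothing beyond C7 and B9, and B9 carries nothing beyond O1 and its hydrogens. All the remaining structure hangs on C7, the aldehyde carbon of the left side, through one carbon neighbour. That neighbour is a stereocentre: it carries a hydrogen, a methyl group and a methylene group, and the methylene group carries a trimethylsilyl group. How far is the silicon from C7? Three bonds, counted along the carbon chain. The stereocentre is drawn with the same configuration on both sides, and neither molecule contains a ring as drawn.

Energies are electronic, at B3LYP-D3(BJ)/def2-SVP in the gas phase, counted from the minimum at the reactant end of the path; how far a bond has come means the share made of its change in Wiberg bond order between the path's two ends. The barrier comes to 14.9 kcal/mol, the reaction energy to -37.0 kcal/mol. The saddle point has H9-C7 at 2.12 Å (bond order 0.05) and B9-H9 at 1.24 Å (bond order 0.89). On the mean the two forming and breaking bonds have come 5% of their way at the saddle point; the 238 steps of its class computed alike show a median of 9%, eight of ten between 5% and 13%: this step lies at the lower edge of that span, within a point of its end. Of these steps the half with a reaction energy of -37.7 kcal/mol or under has its saddle points at a median of 11%, the other half at 8%: 3 points apart, the more downhill half the further along, but step by step the tie is weak (a correlation of -0.25 between reaction energy and progress; short of -0.50): in this class the two halves do not part clearly; this step is of the less downhill half. From class to class: of the 167 classes computed alike, the third whose median reaction energies are the most downhill (-107.9 kcal/mol to -35.0 kcal/mol) has its classes' saddle points at a median of 26%, the middle third 39%, the third at the uphill end (-7.8 kcal/mol to +38.4 kcal/mol) 51%; this step's class, at -37.7 kcal/mol, is of the first third; for related steps textbooks know this direction, the more downhill the earlier the saddle point, as the Hammond postulate; inside this step's own class, as said, the halves do not show it. Eight of ten or more of the steps of this step's class keep within 4 points of its median; allow for as much on a next step of the class.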